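In `C=[C:7]([C:1](C)=[O:8])[CH3:3].C[OH:4]>>C=[C:7]([O:4]C)[C:1](C)([OH:8])[CH3:3]`, the bonds C1-C3, C7-O4 and O8-H4 must form, C3-C7 and O4-H4 must break, and C1-O8 drops to a single bond. In this step, as in every member of its class, a carbon-carbon bond forms, a carbon-oxygen bond forms, a hydrogen-oxygen bond forms, a carbon-carbon bond breaks, a hydrogen-oxygen bond breaks and a carbon-oxygen double bond becomes a single bond; the members are steps that start from two molecules, all from a public data set and recomputed here. For the class it counts which bonds change and which of them share an atom, nothing else in the molecules; no member has more than 10 non-hydrogen atoms.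

What are the two molecules? One is a ketone: C1 carries the carbonyl oxygen O8, an unlabelled methyl group and C7. C7 is an alkene carbon, doubly bonded to a methylene end, and it also bears the methyl carbon C3. The other molecule is methanol, whose O4 holds H4 and a methyl group.

Where does each reacting atom go? C3, with its three hydrogens, moves from C7 to the neighbouring carbon C1. O4 takes up the place on C7 that C3 held, and H4 passes from O4 to O8. At the saddle point the reacting atoms form a ring of six atoms.

What is new in the product? `C=[C:7]([O:4]C)[C:1](C)([CH3:3])[OH:8]` is a tertiary alcohol and an enol ether: C7 now bears the methoxy group through O4, and C1 bears two methyl groups, the hydroxyl group made of O8 and the former H4, and C7.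

Geometries from B3LYP-D3(BJ)/def2-SVP; on them electronic energies in the gas phase, barriers from the separated molecules.

80.5 kcal/mol at M06-2X/def2-TZVP, 79.8 kcal/mol at ωB97M-V/def2-TZVP: this step's barrier moves by -0.7 kcal/mol between the two. The class's own record, 33 steps computed alike: a median move of -0.2 kcal/mol, eight of ten from -0.8 kcal/mol to +0.6 kcal/mol: this step lies inside that span. In the median the class hardly moves, by -0.2 kcal/mol: what matters is the allowance; take the barrier at M06-2X/def2-TZVP of a next step computed alike and add the median of its class; the barrier at ωB97M-V/def2-TZVP should lie within 0.8 kcal/mol of that: of the steps counted, eight of ten or more bear that out. If nothing is added, this step's barrier at M06-2X/def2-TZVP is 0.7 kcal/mol off the one at ωB97M-V/def2-TZVP; adding the median gives 80.3 kcal/mol and leaves 0.5 kcal/mol: within the allowance. The 33 steps counted include this step.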